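`O=[N+]([O-])c1ccc(C[C:9]#[CH:1])cc1.C[B:2](Cl)[Cl:8]`

Let me look at what is drawn. The alkyne is terminal: C1 carries a hydrogen, and C9 carries a methylene group that leads to a benzene ring with a nitro group at the para position. The boron, B2, carries a methyl group and two chlorines, and one of these chlorines is Cl8. The step as drawn: `O=[N+]([O-])c1ccc(C[C:9]#[CH:1])cc1.C[B:2](Cl)[Cl:8]>>C[B:2](Cl)/[CH:1]=[C:9](/Cc1ccc([N+](=O)[O-])cc1)[Cl:8]`. On the right, C1 is bonded to B2 and C9 is bonded to Cl8. So C1-B2 forms, C9-Cl8 forms, and B2-Cl8 breaks. The methyl group and the second chlorine stay on boron. C1-C9 is drawn as a triple bond on the left and as a double bond on the right. The step drawn here, read from left to right, is a haloboration of an alkyne, boron and the halogen adding to one side over four centres.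

Now the structures behind the energies. The saddle point and the minima on both sides were optimised at B3LYP-D3(BJ)/def2-SVP. Every other level I use is a single point on those structures. Two questions stand open. How high is the barrier at each level? How far does each number lie from the number at the optimisation's own level?

I fix the convention. Here the level is B3LYP-D3(BJ)/def2-SVP in the gas phase, energies are told in electronic energy and a barrier is measured from the separated molecules, save where something else is named. The climb from the two molecules comes out as a 10.9 kcal/mol barrier above the separated molecules, in electronic energy at B3LYP-D3(BJ)/def2-SVP in the gas phase. The step as a whole carries a -21.6 kcal/mol reaction energy between the separate, relaxed molecules of the two sides, in electronic energy at B3LYP-D3(BJ)/def2-SVP in the gas phase. That is my reference.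

Next I change the basis set alone. This single point yields a 9.9 kcal/mol barrier above the separated molecules, in electronic energy at B3LYP-D3(BJ)/6-31G(d)//B3LYP-D3(BJ)/def2-SVP in the gas phase. For the step as a whole I note a -23.0 kcal/mol reaction energy between the separate, relaxed molecules of the two sides, in electronic energy at B3LYP-D3(BJ)/6-31G(d)//B3LYP-D3(BJ)/def2-SVP in the gas phase.

Now I change the functional and keep that basis set. The calculation gives a 14.5 kcal/mol barrier above the separated molecules, in electronic energy at M06-2X/6-31G(d)//B3LYP-D3(BJ)/def2-SVP in the gas phase. The two sides stand apart by a -19.9 kcal/mol reaction energy between the separate, relaxed molecules of the two sides, in electronic energy at M06-2X/6-31G(d)//B3LYP-D3(BJ)/def2-SVP in the gas phase. I compare this with my reference: with B3LYP-D3(BJ)/def2-SVP as the reference, M06-2X/6-31G(d)//B3LYP-D3(BJ)/def2-SVP gives a barrier, counted from the separated molecules, that is 3.6 kcal/mol higher, in electronic energy in the gas phase.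

I keep that functional and change the basis set. On those geometries I now get an 18.0 kcal/mol barrier above the separated molecules, in electronic energy at M06-2X/def2-TZVP//B3LYP-D3(BJ)/def2-SVP in the gas phase. Its counterpart for the whole step is a -16.2 kcal/mol reaction energy between the separate, relaxed molecules of the two sides, in electronic energy at M06-2X/def2-TZVP//B3LYP-D3(BJ)/def2-SVP in the gas phase. Again I set it beside the reference: with B3LYP-D3(BJ)/def2-SVP as the reference, M06-2X/def2-TZVP//B3LYP-D3(BJ)/def2-SVP gives a barrier, counted from the separated molecules, that is 7.1 kcal/mol higher, in electronic energy in the gas phase.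

One functional remains, on that basis set. I write down an 11.1 kcal/mol barrier above the separated molecules, in electronic energy at PBE0-D3(BJ)/def2-TZVP//B3LYP-D3(BJ)/def2-SVP in the gas phase. The whole step comes to a -22.3 kcal/mol reaction energy between the separate, relaxed molecules of the two sides, in electronic energy at PBE0-D3(BJ)/def2-TZVP//B3LYP-D3(BJ)/def2-SVP in the gas phase. The last comparison with my reference: with B3LYP-D3(BJ)/def2-SVP as the reference, PBE0-D3(BJ)/def2-TZVP//B3LYP-D3(BJ)/def2-SVP moves the barrier, counted from the separated molecules, by no more than 0.2 kcal/mol, in electronic energy in the gas phase: the two values count as about the same.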